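Start with what sits on the reacting atoms in `CN(C)C(=O)[CH:5]=[N+:8]=[N-:2].CC[C:3]#[CH:1]>>CC[C:3]1=[CH:1][C@H:5](C(=O)N(C)C)[N:8]=[N:2]1`. C5 bears a hydrogen and the dimethylamide group and is joined to N8, which is joined to N2, with a formal plus on N8 and a formal minus on N2. C1 is the alkyne end that bears a hydrogen, and C3 bears the ethyl group. The step drawn here, read from left to right, is a 1,3-dipolar cycloaddition of a diazo compound to an alkyne. Partner A is `CN(C)C(=O)[CH:5]=[N+:8]=[N-:2]`, which bears N2, C5 and N8, and partner B is `[CH:1]#[C:3]CC`, which bears C1 and C3.

What must change? C5-C1 forms and N2-C3 forms, so two bonds have to form. As drawn, C5-N8 drops to a single bond and C1-C3 drops to a double bond. The product is a five-membered ring.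

What could one say from the drawing alone? The forecaster reasoned that the amide group would make C5 less nucleophilic. It thought that neither partner would be strongly activated. It judged the electronic match to be middling, and it guessed the height of the barrier from that. The forecaster argued that C5 should still be the more nucleophilic end of the dipole compared with N2. It expected C1 to be the more electrophilic end of the triple bond, which is probably mistaken, since the weakly donating ethyl group makes C1 the more nucleophilic end. The forecaster reasoned that the ethyl group on C3 would resist the approach of N2. The forecaster concluded that C5-C1 would be the more developed bond at the transition state with N2-C3 lagging, and it guessed a length for each on those grounds.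

Is there a true saddle point to inspect? The optimised structure has a single imaginary frequency of 475i cm-1. How long are the two new contacts there? The saddle point shows lengths of 2.21 Å for C5-C1 and 2.33 Å for N2-C3 at the transition state. The forecast of 2.20 Å for C5-C1 came out 0.01 Å too short, which counts as a hit. The forecast of 2.45 Å for N2-C3 came out 0.12 Å too long, which counts as a hit.

Lengths alone leave a sceptic wanting a second measure. The bond orders are of Wiberg's kind, in the IAO basis and the charges are IAO charges, at B3LYP-D3(BJ)/def2-SVP. How far has each forming bond come? C5-C1 has covered 31% of the way to its product bond order at the transition state, and N2-C3 has covered 23% of the way to its product bond order. The bond order of C5-C1 at the transition state, 0.32, is larger than that of N2-C3, 0.25. The blind forecast that C5-C1 would be further along than N2-C3 at the transition state has the numbers leaning in its favour: they put C5-C1 ahead, though not by enough on every measure for a firm call.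

What of the bonds present from the start? The calculation has C5-N8 with a bond order of 1.28 at the transition state, C1-C3 with a bond order of 2.54 and N8-N2 with a bond order of 2.28. Where does this point lie between the two ends? The two forming bonds have made 27% of their change in bond order on average, and this is an early transition state. Is there any intermediate stop to look for? Along the path the bonds change in one stage.

Which way does charge move between the partners? Partner A has given up 0.06 e of charge at the transition state, and partner B has taken up 0.06 e of charge at the transition state.

Next come the energies, and their terms need fixing: here the level is ωB97M-V/def2-TZVP//B3LYP-D3(BJ)/def2-SVP in the gas phase, energies are told in electronic energy and a barrier is measured from the complex of the two partners, save where something else is named. How high is the barrier, and how much does the answer depend on the method? The barrier in electronic energy above the complex of the two partners in the gas phase, always with the saddle point and the minima on both sides as optimised at B3LYP-D3(BJ)/def2-SVP, comes to 18.7 kcal/mol at B3LYP-D3(BJ)/def2-SVP, 17.6 kcal/mol at PBE0-D3(BJ)/def2-SVP, 19.1 kcal/mol at PBE0-D3(BJ)/def2-TZVP, 23.3 kcal/mol at ωB97X-D/def2-TZVP and 21.6 kcal/mol at ωB97M-V/def2-TZVP. The blind forecast of 20.0 kcal/mol for the barrier in electronic energy above the complex of the two partners at ωB97M-V/def2-TZVP//B3LYP-D3(BJ)/def2-SVP in the gas phase came out 1.6 kcal/mol too low, which counts as a hit.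

What does it cost to bend each partner into shape? The electronic distortion energy of partner A at B3LYP-D3(BJ)/def2-SVP in the gas phase, 22.0 kcal/mol, is larger than that of partner B, 8.9 kcal/mol. Against that stands an electronic interaction energy of -14.8 kcal/mol between the two distorted partners at the transition state at B3LYP-D3(BJ)/def2-SVP in the gas phase.

One question remains: where does the step end? The path closes with a reaction energy of -49.6 kcal/mol in electronic energy between the minima at the two ends of the path at ωB97M-V/def2-TZVP//B3LYP-D3(BJ)/def2-SVP in the gas phase.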